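In `C=C/[C:6](F)=[CH:4]\[CH:3]=[CH:5]/[CH3:9]`, C6 carries a fluorine atom and a vinyl group and is joined by a double bond to C4. C4 is bonded to C3, C3 is joined by a double bond to C5, and C5 carries the methyl carbon C9, which holds the migrating hydrogen H9. The drawn product `[CH2:9]=[CH:5]/[CH:3]=[CH:4]\[C@@H:6](F)C=C` has the former H9 on C6, at the far end of this chain of five carbons, and C6 now bears fluorine, hydrogen, the vinyl group and C4. H9-C6 forms and H9-C9 breaks in the same step. C9-C5 rises to a double bond, C3-C4 rises to a double bond, C5-C3 drops to a single bond and C4-C6 drops to a single bond.

The saddle point of this hydrogen transfer and the minima on both sides were optimised at B3LYP-D3(BJ)/def2-SVP in the gas phase. Every other level named in what comes is a single point on those geometries. How high is the barrier at each level, and how far does the number differ from one level to another? What follows is electronic energy at B3LYP-D3(BJ)/def2-SVP in the gas phase wherever nothing else is named, with each barrier counted from the reactant at its lowest located minimum.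

The dispersion term is the first thing to set apart: at B3LYP-D3(BJ)/def2-SVP, in electronic energy, the D3(BJ) dispersion term lowers the barrier, counted from the reactant at its lowest located minimum, by 2.9 kcal/mol. The next change concerns the basis set: set against B3LYP-D3(BJ)/def2-SVP, B3LYP-D3(BJ)/6-31G(d)//B3LYP-D3(BJ)/def2-SVP raises the barrier, counted from the reactant at its lowest located minimum, by 1.1 kcal/mol, both in electronic energy in the gas phase. The third single point replaces both functional and basis set: set against B3LYP-D3(BJ)/def2-SVP, M06-2X/def2-TZVP//B3LYP-D3(BJ)/def2-SVP raises the barrier, counted from the reactant at its lowest located minimum, by 1.8 kcal/mol, both in electronic energy in the gas phase.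

Then come the barriers themselves, with the geometry's own level in front. With the saddle point and the minima on both sides kept as optimised at B3LYP-D3(BJ)/def2-SVP, the barrier in electronic energy above the reactant at its lowest located minimum in the gas phase comes to 42.4 kcal/mol at B3LYP-D3(BJ)/def2-SVP, 45.3 kcal/mol at B3LYP/def2-SVP, 43.5 kcal/mol at B3LYP-D3(BJ)/6-31G(d) and 44.2 kcal/mol at M06-2X/def2-TZVP.

What separates product and reactant in energy? The geometry's own level gives a reaction energy of 11.5 kcal/mol in electronic energy between the separate, relaxed molecules of the two sides at B3LYP-D3(BJ)/def2-SVP in the gas phase. The next single point gives a reaction energy of 11.8 kcal/mol in electronic energy between the separate, relaxed molecules of the two sides at B3LYP/def2-SVP//B3LYP-D3(BJ)/def2-SVP in the gas phase. The one that comes then gives a reaction energy of 11.8 kcal/mol in electronic energy between the separate, relaxed molecules of the two sides at B3LYP-D3(BJ)/6-31G(d)//B3LYP-D3(BJ)/def2-SVP in the gas phase. The series ends with a reaction energy of 8.6 kcal/mol in electronic energy between the separate, relaxed molecules of the two sides at M06-2X/def2-TZVP//B3LYP-D3(BJ)/def2-SVP in the gas phase.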